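Question: how far does the computed barrier for the addition of `C[C:4](=[O:9])O` to `[CH:7]#[C:6]N`, giving `CC1(O)C=C(N)O1`, move when the energy is evaluated again at other levels of theory?

Two bonds have to be made. C4-C7 forms between the carbonyl carbon of the acid and the terminal carbon of the alkyne, and O9-C6 forms between the carbonyl oxygen and the alkyne carbon that bears the amino group. No bond is broken outright. As drawn, C4-O9 drops to a single bond, and the triple bond C6-C7 is a double bond in the product. With labels the step is `C[C:4](O)=[O:9].N[C:6]#[CH:7]>>C[C:4]1(O)[O:9][C:6](N)=[CH:7]1`. C4 keeps its methyl and hydroxyl groups throughout. At the transition state the reacting atoms C4, O9, C6 and C7 form a ring of four atoms.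

The saddle point and the minima on both sides were optimised at B3LYP-D3(BJ)/def2-SVP, and every other level is a single point on those structures. An energy needs a convention, which is this: barriers are counted from the separated molecules; unless something else is named they are given in electronic energy, in the gas phase, at B3LYP-D3(BJ)/def2-SVP.

What does a change of level do to the barrier, and by how much? The shifts are taken with the same basis set to begin with, then with the other functional and basis set. In the calculation, going from B3LYP-D3(BJ)/def2-SVP to B3LYP/def2-SVP//B3LYP-D3(BJ)/def2-SVP, in electronic energy in the gas phase, raises the barrier, counted from the separated molecules, by 4.4 kcal/mol. Likewise, going from B3LYP-D3(BJ)/def2-SVP to M06-2X/def2-TZVP//B3LYP-D3(BJ)/def2-SVP, in electronic energy in the gas phase, raises the barrier, counted from the separated molecules, by 3.2 kcal/mol.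

How high, then, is the barrier itself in each case? The optimised structures give the step a barrier of 40.4 kcal/mol in electronic energy above the separated molecules at B3LYP-D3(BJ)/def2-SVP in the gas phase. Next comes a barrier of 44.7 kcal/mol in electronic energy above the separated molecules at B3LYP/def2-SVP//B3LYP-D3(BJ)/def2-SVP in the gas phase. The remaining single point comes out as a barrier of 43.5 kcal/mol in electronic energy above the separated molecules at M06-2X/def2-TZVP//B3LYP-D3(BJ)/def2-SVP in the gas phase.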